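A: Start with the groups around the reacting atoms in `COCC[C:5](C)([CH3:9])[Se@:2](C)=[O:1]>>COCC[C:5](C)=[CH2:9].C[Se:2][OH:1]`. Se2 bears O1, drawn doubly bonded, and a methyl group, and its remaining carbon neighbour is C5. C5 carries the methyl carbon C9, a second methyl group and a methoxyethyl chain.

B: What has to change between the two sides?

A: The H9-O1 bond forms. H9-C9 breaks, and C5-Se2 breaks in the same step. C9-C5 rises to a double bond, and Se2-O1 drops to a single bond. One product keeps the methoxyethyl chain and that double bond; the other holds Se2, its methyl group, O1 and H9.

As drawn, from left to right, this step is a selenoxide syn elimination.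

B: How high is the saddle point, then? And does "the barrier" stay one number once we change the kind of energy, the level or the medium?

A: Take one convention for a start: what follows is electronic energy at ωB97M-V/def2-TZVP on geometries from B3LYP-D3(BJ)/def2-SVP in the gas phase, with each barrier counted from the reactant at its lowest located minimum, wherever nothing else is named. For this saddle point the calculation finds a 24.9 kcal/mol barrier at ωB97M-V/def2-TZVP//B3LYP-D3(BJ)/def2-SVP in the gas phase, in electronic energy, above the reactant at its lowest located minimum.

B: That is the bare electronic figure. Where does the barrier stand with zero-point energy included?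

A: The step then has a 21.4 kcal/mol barrier at ωB97M-V/def2-TZVP//B3LYP-D3(BJ)/def2-SVP in the gas phase, in electronic energy with zero-point energy, above the reactant at its lowest located minimum.

B: And the enthalpy?

A: The enthalpy of activation is the heat content of the saddle point minus that of the reactant, with vibrational and thermal terms included. Here the computed value is a 21.3 kcal/mol barrier at ωB97M-V/def2-TZVP//B3LYP-D3(BJ)/def2-SVP in the gas phase, in enthalpy, above the reactant at its lowest located minimum.

B: Free energy next, in the plain harmonic treatment?

A: The saddle point lies at a 21.0 kcal/mol barrier at ωB97M-V/def2-TZVP//B3LYP-D3(BJ)/def2-SVP in the gas phase, in free energy (harmonic, 1 atm), above the reactant at its lowest located minimum. With the other standard state, the calculation has a 21.0 kcal/mol barrier at ωB97M-V/def2-TZVP//B3LYP-D3(BJ)/def2-SVP in the gas phase, in free energy (harmonic, 1 M), above the reactant at its lowest located minimum.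

B: What about the low modes?

A: Their treatment gives a 21.3 kcal/mol barrier at ωB97M-V/def2-TZVP//B3LYP-D3(BJ)/def2-SVP in the gas phase, in free energy (low modes after Grimme, 1 atm), above the reactant at its lowest located minimum. Changing the standard state as well leaves us with a 21.3 kcal/mol barrier at ωB97M-V/def2-TZVP//B3LYP-D3(BJ)/def2-SVP in the gas phase, in free energy (low modes after Grimme, 1 M), above the reactant at its lowest located minimum.

B: Now keep the geometries and change the level. What comes out?

A: With the saddle point and the minima on both sides kept as optimised at B3LYP-D3(BJ)/def2-SVP, the barrier in electronic energy above the reactant at its lowest located minimum in the gas phase comes to 17.8 kcal/mol at B3LYP-D3(BJ)/def2-SVP, 19.2 kcal/mol at B3LYP/6-31G(d), 19.8 kcal/mol at B3LYP-D3(BJ)/def2-TZVP, 23.9 kcal/mol at M06-2X/6-31G(d) and 24.9 kcal/mol at ωB97M-V/def2-TZVP.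

B: Put each against the level of the geometries.

A: Take the smaller basis set first: with B3LYP-D3(BJ)/def2-SVP as the reference, B3LYP/6-31G(d)//B3LYP-D3(BJ)/def2-SVP gives a barrier, counted from the reactant at its lowest located minimum, that is 1.4 kcal/mol higher, in electronic energy in the gas phase (this shift includes the effect of dropping the dispersion correction). Next, with B3LYP-D3(BJ)/def2-SVP as the reference, B3LYP-D3(BJ)/def2-TZVP//B3LYP-D3(BJ)/def2-SVP gives a barrier, counted from the reactant at its lowest located minimum, that is 2.0 kcal/mol higher, in electronic energy in the gas phase. Last, with B3LYP-D3(BJ)/def2-SVP as the reference, M06-2X/6-31G(d)//B3LYP-D3(BJ)/def2-SVP gives a barrier, counted from the reactant at its lowest located minimum, that is 6.1 kcal/mol higher, in electronic energy in the gas phase.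

B: And a continuum around the molecule?

A: Here is one solvent under two models: going from the gas phase to a conductor-like polarizable continuum model of acetonitrile at B3LYP-D3(BJ)/def2-SVP, in electronic energy, raises the barrier, counted from the reactant at its lowest located minimum, by 1.5 kcal/mol. Next, going from the gas phase to the SMD (solvation model based on density) continuum model of acetonitrile at B3LYP-D3(BJ)/def2-SVP, in electronic energy, raises the barrier, counted from the reactant at its lowest located minimum, by 1.1 kcal/mol.

B: A second solvent?

A: Again under two models: going from the gas phase to a conductor-like polarizable continuum model of toluene at B3LYP-D3(BJ)/def2-SVP, in electronic energy, moves the barrier, counted from the reactant at its lowest located minimum, by 0.8 kcal/mol: the two values count as about the same. Then, going from the gas phase to the SMD (solvation model based on density) continuum model of toluene at B3LYP-D3(BJ)/def2-SVP, in electronic energy, moves the barrier, counted from the reactant at its lowest located minimum, by 0.3 kcal/mol: the two values count as about the same.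

B: Where does the step lead?

A: The step has a reaction energy of -7.8 kcal/mol at B3LYP-D3(BJ)/def2-SVP in the gas phase, in electronic energy, between the minima at the two ends of the path. It also has a reaction energy of -5.2 kcal/mol at ωB97M-V/def2-TZVP//B3LYP-D3(BJ)/def2-SVP in the gas phase, in electronic energy, between the minima at the two ends of the path.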